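`N#Cc1ccc([C@@H:3]2[CH2:5][C:4](=O)[O:6]2)cc1`

Two bonds of the ring have to go: C5-C4 breaks and C3-O6 breaks. What is left behind tightens up in the same step. C5-C3 rises to a double bond, and so does O6-C4.

The starting material is `N#Cc1ccc([C@@H:3]2[CH2:5][C:4](=O)[O:6]2)cc1`. Its ring has four members: the carbon C3 that carries the cyanophenyl group, the methylene carbon C5, the carbonyl carbon C4 and the ring oxygen O6. Take away the two bonds named above and the ring comes apart into two pieces. C3 and C5 stay with the arene as a vinyl group, giving `C=Cc1ccc(C#N)cc1`. C4 and O6 leave with the carbonyl oxygen as `O=C=O`. There is one reactant and no partner, so nothing has to be brought in from outside.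

How high is the climb to the point where the ring opens? And how firmly does that figure stand once the way of quoting it is changed? A figure means something only with its convention attached, and here barriers are counted from the reactant at its lowest located minimum; unless something else is named they are given in electronic energy, in the gas phase, at ωB97M-V/def2-TZVP//B3LYP-D3(BJ)/def2-SVP. On those terms the ring opening carries a barrier of 41.2 kcal/mol in electronic energy above the reactant at its lowest located minimum at ωB97M-V/def2-TZVP//B3LYP-D3(BJ)/def2-SVP in the gas phase.

From where is that counted? Following the path back from the saddle point leads to a minimum at its reactant end, which is a starting point in its own right. Counted from there, the calculation finds a barrier of 41.2 kcal/mol in electronic energy above the minimum at the reactant end of the path at ωB97M-V/def2-TZVP//B3LYP-D3(BJ)/def2-SVP in the gas phase.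

What do other methods say about the very same structures? Nothing is reoptimised for this comparison; only the energy is taken again. Side by side, keeping the structures of the saddle point and of the minima on both sides as B3LYP-D3(BJ)/def2-SVP gave them, the barrier in electronic energy above the reactant at its lowest located minimum in the gas phase is 34.0 kcal/mol at B3LYP-D3(BJ)/def2-SVP, 30.4 kcal/mol at B3LYP-D3(BJ)/def2-TZVP, 45.0 kcal/mol at M06-2X/6-31G(d), 41.9 kcal/mol at M06-2X/def2-TZVP and 41.2 kcal/mol at ωB97M-V/def2-TZVP. Each of them can also be read as a shift against the method that supplied the structures. For the same functional with the other basis set, set against B3LYP-D3(BJ)/def2-SVP, B3LYP-D3(BJ)/def2-TZVP//B3LYP-D3(BJ)/def2-SVP lowers the barrier, counted from the reactant at its lowest located minimum, by 3.6 kcal/mol, both in electronic energy in the gas phase. For the second functional, set against B3LYP-D3(BJ)/def2-SVP, M06-2X/6-31G(d)//B3LYP-D3(BJ)/def2-SVP raises the barrier, counted from the reactant at its lowest located minimum, by 10.9 kcal/mol, both in electronic energy in the gas phase. With its other basis set, set against B3LYP-D3(BJ)/def2-SVP, M06-2X/def2-TZVP//B3LYP-D3(BJ)/def2-SVP raises the barrier, counted from the reactant at its lowest located minimum, by 7.8 kcal/mol, both in electronic energy in the gas phase.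

What happens to the figure once the molecule no longer stands alone? Going from the gas phase to a conductor-like polarizable continuum model of toluene at B3LYP-D3(BJ)/def2-SVP, in electronic energy, lowers the barrier, counted from the reactant at its lowest located minimum, by 2.4 kcal/mol. Next, going from the gas phase to the SMD (solvation model based on density) continuum model of toluene at B3LYP-D3(BJ)/def2-SVP, in electronic energy, lowers the barrier, counted from the reactant at its lowest located minimum, by 1.9 kcal/mol. Then, going from the gas phase to a conductor-like polarizable continuum model of acetonitrile at B3LYP-D3(BJ)/def2-SVP, in electronic energy, lowers the barrier, counted from the reactant at its lowest located minimum, by 4.6 kcal/mol. Finally, going from the gas phase to the SMD (solvation model based on density) continuum model of acetonitrile at B3LYP-D3(BJ)/def2-SVP, in electronic energy, lowers the barrier, counted from the reactant at its lowest located minimum, by 4.1 kcal/mol.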